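I start with what the drawings show. The azide `Clc1ccc([N:5]=[N+:2]=[N-:1])cc1` has three nitrogens in a row. N5 carries the chlorophenyl ring, N2 sits in the middle, N1 is the free end. The partner `C[C:6]1=[CH:9]C1` is a ring of three carbons with one double bond. C6 bears the methyl group. C9 bears a hydrogen. The third carbon is a methylene and stays out of the reaction.

Now the fork. Both ends of the azide must bond to both carbons of the double bond. That can be done in two ways. On the methyl-bearing carbon at substituted nitrogen path, N5-C6 forms and N1-C9 forms, giving `C[C@@:6]12C[C@@H:9]1[N:1]=[N:2][N:5]2c1ccc(Cl)cc1`. On the methyl-bearing carbon at terminal nitrogen path, N5-C9 forms and N1-C6 forms, giving `C[C@]12C[C@H]1N(c1ccc(Cl)cc1)N=N2`. In each case the reacting atoms make a ring of five atoms at the transition state. The only question is which nitrogen meets the methyl-bearing carbon.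

What would one say from the structures alone? The forecaster reasoned that N5 is the nucleophilic end of the azide and that N1 is the electrophilic end. It reasoned that the methyl group pushes filled-orbital density onto C9, so that C6 should be the electron-poor carbon. The forecaster judged that the leading interaction would be the filled orbital of the alkene with the empty orbital of the azide. That should pair N1 with C9 and N5 with C6. The forecaster thought that the reverse orbital pairing would point the same way. It expected the approach of N5 to a carbon that already has a methyl group to count mildly against this, but it thought that electronics should outweigh that. The forecaster expected that the methyl-bearing carbon at substituted nitrogen path would have the lower barrier.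

I need energies now, and a convention for them: the level is ωB97M-V/def2-TZVP//B3LYP-D3(BJ)/def2-SVP in the gas phase and the energies are given in electronic energy, unless something else is named; a barrier is counted from the separated molecules. On the two barriers, the blind forecast that the methyl-bearing carbon at substituted nitrogen path would have the lower barrier does not hold: the barrier in electronic energy above the separated molecules at ωB97M-V/def2-TZVP//B3LYP-D3(BJ)/def2-SVP in the gas phase on the methyl-bearing carbon at terminal nitrogen path, 15.7 kcal/mol, and that on the methyl-bearing carbon at substituted nitrogen path, 14.9 kcal/mol, are about the same.

I want the gap stated plainly. In the calculation, the barrier in electronic energy above the separated molecules at ωB97M-V/def2-TZVP//B3LYP-D3(BJ)/def2-SVP in the gas phase of the methyl-bearing carbon at substituted nitrogen path and that of the methyl-bearing carbon at terminal nitrogen path lie 0.8 kcal/mol apart, which counts as about the same.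

Next I look at the product side. Here the reaction energy in electronic energy between the separate, relaxed molecules of the two sides at ωB97M-V/def2-TZVP//B3LYP-D3(BJ)/def2-SVP in the gas phase on the methyl-bearing carbon at terminal nitrogen path, -55.8 kcal/mol, is lower than that on the methyl-bearing carbon at substituted nitrogen path, -54.4 kcal/mol.

Then the transition states themselves. A word on definitions: the charges are IAO charges and the bond orders are of Wiberg's kind, in the IAO basis, at B3LYP-D3(BJ)/def2-SVP. On position along the path, the transition state is early in both paths. I note what the two share: the two paths are about the same in the mean share of their change in bond order that the two forming bonds have made and the charge on N1, all at the transition state.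

What sets them apart? I check how evenly the bond changes run. The computed answer is that the synchronicity at the transition state of the methyl-bearing carbon at terminal nitrogen path, 0.96, is larger than that at the transition state of the methyl-bearing carbon at substituted nitrogen path, 0.88. For the two new bonds of one path, N1-C6 and N5-C9 are about equally far along at the transition state of the methyl-bearing carbon at terminal nitrogen path.

I check the carbon charges as well. One saddle point shows a charge of 0.05 e on C6 at the transition state of the methyl-bearing carbon at substituted nitrogen path and a charge of -0.17 e on C9. The other saddle point shows a charge of 0.01 e on C6 at the transition state of the methyl-bearing carbon at terminal nitrogen path and a charge of -0.13 e on C9.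

One more check, at the level of the geometry: the barrier in electronic energy above the separated molecules at B3LYP-D3(BJ)/def2-SVP in the gas phase on the methyl-bearing carbon at terminal nitrogen path, 10.1 kcal/mol, and that on the methyl-bearing carbon at substituted nitrogen path, 9.1 kcal/mol, are about the same.

I commit to the verdict: the methyl-bearing carbon at substituted nitrogen path and the methyl-bearing carbon at terminal nitrogen path lie too close to name a winner.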